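Before trusting any number, look at what is actually drawn: `COC(=O)C[C:9](C)([CH3:4])[S@:1](C)=[O:2]>>COC(=O)C[C:9](C)=[CH2:4].C[S:1][OH:2]`. C9 is a carbon with four carbon or sulfur neighbours: S1, C4, a second methyl group, and a methylene that leads on to the methyl ester. S1 carries O2 and its own methyl group. C4 is a methyl carbon directly beside the carbon that holds sulfur, and H4 is one of its hydrogens. So the atoms that react lie on the two neighbours C9 and S1 and on the groups attached to them.

What must change to get from left to right? H4-C4 breaks, C9-S1 breaks and H4-O2 forms. C4-C9 rises to a double bond, and S1-O2 drops to a single bond. The right side holds two molecules, `C=C(C)CC(=O)OC` and `CSO`. The step drawn here, read from left to right, is a sulfoxide syn elimination.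

A sceptic now has several things to ask. How high is the barrier? Which energy is meant, and counted from where? Does the figure survive a change of method on the same structures? Does it survive a change of medium? And where does the step end?

The convention comes before any figure: unless the sentence names something else, read every energy as electronic energy at ωB97M-V/def2-TZVP on geometries from B3LYP-D3(BJ)/def2-SVP in the gas phase and every barrier as measured from the reactant at its lowest located minimum. On that footing the calculation places the saddle point at a barrier of 35.6 kcal/mol above the reactant at its lowest located minimum, in electronic energy at ωB97M-V/def2-TZVP//B3LYP-D3(BJ)/def2-SVP in the gas phase.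

Is that the barrier, or one value of it? The structures can stay as they are while the energy method is exchanged. Keeping the structures of the saddle point and of the minima on both sides as B3LYP-D3(BJ)/def2-SVP gave them, the barrier in electronic energy above the reactant at its lowest located minimum in the gas phase is 24.3 kcal/mol at B3LYP-D3(BJ)/def2-SVP, 30.7 kcal/mol at M06-2X/6-311+G(d,p), 31.0 kcal/mol at PBE0-D3(BJ)/def2-TZVP, 30.1 kcal/mol at ωB97X-D/6-311+G(d,p) and 35.6 kcal/mol at ωB97M-V/def2-TZVP.

Each of these values also needs a reference, and the natural one is the method that supplied the geometries. For the first comparison, from B3LYP-D3(BJ)/def2-SVP to M06-2X/6-311+G(d,p)//B3LYP-D3(BJ)/def2-SVP the barrier, counted from the reactant at its lowest located minimum, rises by 6.4 kcal/mol; both barriers are in electronic energy in the gas phase. For the second, from B3LYP-D3(BJ)/def2-SVP to PBE0-D3(BJ)/def2-TZVP//B3LYP-D3(BJ)/def2-SVP the barrier, counted from the reactant at its lowest located minimum, rises by 6.7 kcal/mol; both barriers are in electronic energy in the gas phase. For the third, from B3LYP-D3(BJ)/def2-SVP to ωB97X-D/6-311+G(d,p)//B3LYP-D3(BJ)/def2-SVP the barrier, counted from the reactant at its lowest located minimum, rises by 5.8 kcal/mol; both barriers are in electronic energy in the gas phase.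

The medium remains to be checked: how far does the barrier move once a continuum surrounds the molecule? With the first continuum, going from the gas phase to a conductor-like polarizable continuum model of acetonitrile at B3LYP-D3(BJ)/def2-SVP, in electronic energy, raises the barrier, counted from the reactant at its lowest located minimum, by 1.6 kcal/mol. With the second, going from the gas phase to the SMD (solvation model based on density) continuum model of acetonitrile at B3LYP-D3(BJ)/def2-SVP, in electronic energy, moves the barrier, counted from the reactant at its lowest located minimum, by 0.8 kcal/mol: the two values count as about the same. With the third, going from the gas phase to a conductor-like polarizable continuum model of toluene at B3LYP-D3(BJ)/def2-SVP, in electronic energy, moves the barrier, counted from the reactant at its lowest located minimum, by 0.7 kcal/mol: the two values count as about the same. With the fourth, going from the gas phase to the SMD (solvation model based on density) continuum model of toluene at B3LYP-D3(BJ)/def2-SVP, in electronic energy, moves the barrier, counted from the reactant at its lowest located minimum, by 0.2 kcal/mol: the two values count as about the same.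

One question is left: where does the step lead? The step has a reaction energy that comes to 3.1 kcal/mol between the minima at the two ends of the path, in electronic energy at B3LYP-D3(BJ)/def2-SVP in the gas phase. The path shows a reaction energy that comes to 11.4 kcal/mol between the minima at the two ends of the path, in electronic energy at ωB97M-V/def2-TZVP//B3LYP-D3(BJ)/def2-SVP in the gas phase.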